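`COC(=O)c1ccc([C:10]#[N+:9][CH-:1]/[CH:8]=[CH:7]\[CH3:6])cc1`

A benzene ring with a methyl ester group at its para position sits on C10, the nitrile carbon of the reactant, and the open chain on the far side of N9 ends in a methyl group at C6: `COC(=O)c1ccc([C:10]#[N+:9][CH-:1]/[CH:8]=[CH:7]\[CH3:6])cc1>>COC(=O)c1ccc(/[CH:10]=[N:9]/[CH:1]=[CH:8]\[CH:7]=[CH2:6])cc1`. As drawn, from left to right, this step is a [1,6] shift of hydrogen from a methyl group, cis to the dipole on the far carbon of the vinyl group, to the nitrile carbon of a C-vinyl nitrile ylide, giving a 2-azatriene. The reactant, `[CH3:6]/[CH:7]=[CH:8]\[CH-:1][N+:9]#[C:10]c1ccc(C(=O)OC)cc1`, carries two formal charges on adjacent atoms, plus on N9 and minus on C1, and C1 bears one hydrogen. C8 and C7 share the double bond of the vinyl group, with C1 and C6 cis across it. C6 holds three hydrogens, H6 among them, and C10 holds none. The product, `[CH2:6]=[CH:7]/[CH:8]=[CH:1]\[N:9]=[CH:10]\c1ccc(C(=O)OC)cc1`, bears no formal charge, and its open chain has three double bonds in a row, starting from the aryl-bearing carbon and ending in a methylene end at C6. H6-C6 breaks and H6-C10 forms in the same step, leaving two hydrogens on C6 and giving C10 its one hydrogen. Along the chain, C6-C7 rises to a double bond, C7-C8 drops to a single bond, and C8-C1 rises to a double bond. The triple bond between the nitrile carbon and the nitrogen is drawn as a double bond on the product side, with the aryl ring and C1 trans across it. N9 and C7 stand cis across the new double bond at C1 and C8.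

In this class one molecule becomes another; for both reaction energies the reactant side's energy is taken off the product side's: a difference between the reactant and the product, each at its lowest located minimum; energies, geometries and harmonic frequencies alike come from B3LYP-D3(BJ)/def2-SVP, gas phase; 298.15 K, every species an ideal gas at 1 atm; the entropy term means minus the temperature times the entropy of the product side less that of the reactant side, so lost entropy shows as a plus. The electronic reaction energy of this step, -26.8 kcal/mol, becomes -24.5 kcal/mol in free energy: the correction amounts to +2.3 kcal/mol. As many molecules come out as went in, so free motion is neither won nor lost to speak of: the entropy term alone comes to +1.7 kcal/mol; beside the entropy term stands +0.6 kcal/mol of zero-point energy and thermal enthalpy. Leaving the class aside and counting all 17,607 computed steps in which one molecule becomes another, none larger than 26 non-hydrogen atoms, the median correction is +0.1 kcal/mol, four in five from -1.6 kcal/mol to +3.1 kcal/mol; so the rule by the count of molecules reads, for a step of no known class: its electronic reaction energy unchanged, with 3.0 kcal/mol as the margin. Narrowed to this class (166 counted steps) the median correction is +2.2 kcal/mol and four in five fall between +1.3 kcal/mol and +3.2 kcal/mol; this step's own correction lies inside that range. Knowing the class sharpens the estimate: add 2.2 kcal/mol to the electronic reaction energy of a further step to reach the one in free energy, margin 1.0 kcal/mol, the greatest distance from the median inside that range; at least four in five of the counted steps lie within it; a margin here is on the correction alone, not on the reaction energy's own accuracy. On this step the rule by the count of molecules adds nothing: -26.8 kcal/mol against -24.5 kcal/mol computed, 2.3 kcal/mol apart, inside the count's margin of 3.0 kcal/mol. With the class's median instead, -26.8 kcal/mol plus 2.2 kcal/mol makes -24.6 kcal/mol, 0.1 kcal/mol away from the computed -24.5 kcal/mol, inside the class's margin of 1.0 kcal/mol; on this step the class's rule is the closer of the two.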